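What sits on the reacting atoms, and what has to change? The step as drawn is `C[C:8](=[CH2:9])[O:3][CH2:4]/[CH:6]=[CH:2]/c1ccc(Cl)cc1>>C[C:8]([CH2:9][C@H:2](c1ccc(Cl)cc1)[CH:6]=[CH2:4])=[O:3]`. C8 carries a methyl group and O3, and its double bond runs to the methylene end C9. O3 is also bonded to the methylene carbon C4, and C4 is joined to C6. C6 is doubly bonded to C2, and C2 carries the chlorophenyl ring. On the product side, C9-C2 forms and O3-C4 breaks. C8-O3 rises to a double bond, and C4-C6 rises to a double bond. C9-C8 drops to a single bond, and C6-C2 drops to a single bond. The product has a methyl ketone at C8, and C2 now carries a vinyl group beside the chlorophenyl ring. The drawing names the bonds that change, but it gives no height for the barrier.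

As drawn, from left to right, this step is a Claisen-type [3,3]-sigmatropic rearrangement of an allyl vinyl or allyl aryl ether, sulfide or amine.

The saddle point and the minima on both sides were optimised at B3LYP-D3(BJ)/def2-SVP, and at that saddle point the reacting atoms form a ring of six atoms, lying roughly as in the boat form of cyclohexane. Every other level here is a single point on those geometries. How high is the barrier? How much of that number depends on the level? Does each change of level shift it the same way? An energy means nothing until its terms are fixed. Unless something else is named, barriers are counted from the reactant at its lowest located minimum and given in electronic energy, in the gas phase, at B3LYP-D3(BJ)/def2-SVP.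

What does a change of basis set alone do to the barrier? In the calculation, going from B3LYP-D3(BJ)/def2-SVP to B3LYP-D3(BJ)/def2-TZVP//B3LYP-D3(BJ)/def2-SVP, in electronic energy in the gas phase, lowers the barrier, counted from the reactant at its lowest located minimum, by 2.1 kcal/mol. What of a different functional on that same basis set? Here, going from B3LYP-D3(BJ)/def2-SVP to M06-2X/def2-TZVP//B3LYP-D3(BJ)/def2-SVP, in electronic energy in the gas phase, raises the barrier, counted from the reactant at its lowest located minimum, by 8.0 kcal/mol. A third functional faces the same question, and the calculation finds that going from B3LYP-D3(BJ)/def2-SVP to PBE0-D3(BJ)/def2-TZVP//B3LYP-D3(BJ)/def2-SVP, in electronic energy in the gas phase, raises the barrier, counted from the reactant at its lowest located minimum, by 2.2 kcal/mol. The fourth functional appears with both basis sets. With the basis set of the optimisation, going from B3LYP-D3(BJ)/def2-SVP to ωB97X-D/def2-SVP//B3LYP-D3(BJ)/def2-SVP, in electronic energy in the gas phase, raises the barrier, counted from the reactant at its lowest located minimum, by 7.7 kcal/mol. With the other basis set, going from B3LYP-D3(BJ)/def2-SVP to ωB97X-D/def2-TZVP//B3LYP-D3(BJ)/def2-SVP, in electronic energy in the gas phase, raises the barrier, counted from the reactant at its lowest located minimum, by 5.8 kcal/mol.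

That leaves the barriers themselves. What are they, level by level, in the same order? The calculation has it that, with the saddle point and the minima on both sides kept as optimised at B3LYP-D3(BJ)/def2-SVP, the barrier in electronic energy above the reactant at its lowest located minimum in the gas phase comes to 29.4 kcal/mol at B3LYP-D3(BJ)/def2-SVP, 27.3 kcal/mol at B3LYP-D3(BJ)/def2-TZVP, 37.4 kcal/mol at M06-2X/def2-TZVP, 31.6 kcal/mol at PBE0-D3(BJ)/def2-TZVP, 37.1 kcal/mol at ωB97X-D/def2-SVP and 35.2 kcal/mol at ωB97X-D/def2-TZVP.

One more question stays open, at the other end of the path: what is the energy of the product relative to the reactant at each of these levels? The order of levels stays the same. The sequence begins with a reaction energy of -14.7 kcal/mol at B3LYP-D3(BJ)/def2-SVP in the gas phase, in electronic energy, between the reactant and the product, each at its lowest located minimum. Next stands a reaction energy of -14.6 kcal/mol at B3LYP-D3(BJ)/def2-TZVP//B3LYP-D3(BJ)/def2-SVP in the gas phase, in electronic energy, between the reactant and the product, each at its lowest located minimum. The third entry is a reaction energy of -13.8 kcal/mol at M06-2X/def2-TZVP//B3LYP-D3(BJ)/def2-SVP in the gas phase, in electronic energy, between the reactant and the product, each at its lowest located minimum. The fourth is a reaction energy of -15.4 kcal/mol at PBE0-D3(BJ)/def2-TZVP//B3LYP-D3(BJ)/def2-SVP in the gas phase, in electronic energy, between the reactant and the product, each at its lowest located minimum. Then comes a reaction energy of -17.7 kcal/mol at ωB97X-D/def2-SVP//B3LYP-D3(BJ)/def2-SVP in the gas phase, in electronic energy, between the reactant and the product, each at its lowest located minimum. The sequence closes with a reaction energy of -17.3 kcal/mol at ωB97X-D/def2-TZVP//B3LYP-D3(BJ)/def2-SVP in the gas phase, in electronic energy, between the reactant and the product, each at its lowest located minimum.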